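`c1ccc(C/[CH:4]=[CH:5]\[CH2:8][O:9][CH:2]=[CH2:6])cc1`

C6-C4 forms and O9-C8 breaks: a new carbon-carbon bond joins the two ends of a chain of atoms, and a carbon-oxygen bond is lost at the middle of that chain. The starting material is the ether `C=COC/C=C\Cc1ccccc1`, and with labels it reads `c1ccc(C/[CH:4]=[CH:5]\[CH2:8][O:9][CH:2]=[CH2:6])cc1`. O9 has two carbon neighbours. On one side sits C2, which carries one hydrogen and a double bond to C6, a terminal methylene carbon. On the other side sits C8, a methylene carbon joined to C5, and C5 carries one hydrogen and a double bond to C4. C4 bears one hydrogen and a benzyl group. This double bond is drawn cis, with the benzyl group and C8 on the same side. Read from end to end, the chain runs C4, C5, C8, O9, C2, C6, and the benzyl group is its one substituent.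

The other bonds of the chain change in the same step: C2-O9 rises to a double bond, C8-C5 rises to a double bond, C6-C2 drops to a single bond and C5-C4 drops to a single bond.

The product is the aldehyde `[CH2:8]=[CH:5][C@@H:4]([CH2:6][CH:2]=[O:9])Cc1ccccc1`. O9 ends up as the carbonyl oxygen on C2, and C2 keeps its hydrogen. C6 is now a methylene carbon between C2 and C4. C5 and C8 make up a vinyl group on C4, with C8 as its methylene end. The benzyl group stays on C4, and its bonds are the same on both sides of the arrow. C4 therefore carries four different groups: hydrogen, benzyl, vinyl and the arm that ends in the aldehyde. It is a stereocentre in the product, drawn with one handedness.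

As drawn, this reaction is a Claisen-type [3,3]-sigmatropic rearrangement of an allyl vinyl or allyl aryl ether, sulfide or amine; a card of that class is counted over 49 such reactions that we have computed ourselves, each with a path that joins its two ends; all of them are computed here along the path that passes through a boat-shaped saddle point, start from a 6-substituted allyl vinyl ether, and vary in the (Z) group on the end carbon of the allyl part. At ωB97M-V/def2-TZVP//B3LYP-D3(BJ)/def2-SVP in the gas phase, all energies are electronic; a barrier counts from the minimum at the reactant end of the path. From 37.4 kcal/mol to 41.1 kcal/mol run the middle eight tenths of the card's barriers; the median of all is 39.8 kcal/mol. Tried on its own members, each left out in turn, the median of the others misses the calculated barrier by 1.4 kcal/mol on the mean; 82% of these estimates lie within two kcal/mol. Made without this reaction, the estimate is 39.8 kcal/mol. Calculated, the barrier is 38.2 kcal/mol. This barrier lies inside the span in which eight of ten of the card's barriers lie. The estimate came out 1.6 kcal/mol too high, a miss about as large as the card's mean error of 1.4 kcal/mol. At the saddle point, for C6-C4 the card's middle eight tenths run from 2.44 Å to 2.52 Å, the card's estimate is 2.49 Å, the calculated length 2.47 Å; for O9-C8 the card's middle eight tenths run from 1.97 Å to 2.10 Å, the card's estimate is 2.03 Å, the calculated length 2.00 Å. The saddle point is central, judged by how far the bond changes have come.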